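The first thought on seeing `COC(=O)C[C:1]1=[CH:7][C@H:3](C)[S:6](=O)(=O)[CH2:5]1>>COC(=O)C[C:1](/[CH:7]=[CH:3]\C)=[CH2:5].O=[S:6]=O` goes to the five-membered ring and to the sulfur atom that leaves it. The step drawn here, read from left to right, is a cheletropic loss of sulfur dioxide from a 3-sulfolene to a diene. The ring is built from S6, C3, C7, C1 and C5. S6 carries two oxygen atoms, C1 and C7 share the ring double bond, C3 carries a methyl group and C5 is a methylene. C1 also bears a methylene that leads to the methyl ester. C3-S6 and C5-S6 both break, which releases `O=S=O` and leaves the diene `[CH2:5]=[C:1](/[CH:7]=[CH:3]\C)CC(=O)OC`. In the same step C3-C7 rises to a double bond, C1-C5 rises to a double bond and C7-C1 drops to a single bond.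

The forecaster reasoned that the cost of the step would lie in the pair of strong carbon-sulfur bonds. It reasoned that this pair would have to be largely broken before the diene and the released sulfur dioxide repaid the expense. The forecaster assumed that the methyl group on C3 would reduce that expense somewhat relative to the unsubstituted ring. The forecaster judged that one figure for the barrier in electronic energy could be drawn from these considerations. The forecaster argued that the methyl group would also stabilise the radical or allylic character developing at C3. It expected C3-S6 to be the more stretched of the two bonds at the transition state. The forecaster thought that the unsubstituted methylene at C5 would hold its bond to sulfur shorter at the saddle point. The forecaster pictured the bonds to sulfur as largely broken and the diene as unfinished at that point. It concluded that the transition state would be central.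

The calculated path comes next, beginning with the height of the step. As a convention, barriers are counted from the minimum at the reactant end of the path; unless something else is named they are given in electronic energy, in the gas phase, at ωB97M-V/def2-TZVP//B3LYP-D3(BJ)/def2-SVP. The calculation gives a 36.7 kcal/mol barrier in electronic energy above the minimum at the reactant end of the path at ωB97M-V/def2-TZVP//B3LYP-D3(BJ)/def2-SVP in the gas phase. The blind forecast of 33.0 kcal/mol for the barrier in electronic energy above the minimum at the reactant end of the path at ωB97M-V/def2-TZVP//B3LYP-D3(BJ)/def2-SVP in the gas phase lies 3.7 kcal/mol under the calculated value. As to the whole step, the calculation arrives at a 15.0 kcal/mol reaction energy in electronic energy between the minima at the two ends of the path at ωB97M-V/def2-TZVP//B3LYP-D3(BJ)/def2-SVP in the gas phase.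

Geometry is the next question. The saddle point carries a single imaginary frequency of 325i cm-1. C3-S6 makes up 42% of the stretching of the two breaking bonds in the imaginary mode, while C5-S6 makes up 58% of the stretching of the two breaking bonds in the imaginary mode. The optimised reactant has a C3-S6 distance of 1.86 Å at the reactant end of the path and a C5-S6 distance of 1.83 Å. The transition state has a C3-S6 distance of 2.46 Å at the transition state. The forecast of 2.50 Å for C3-S6 is 0.04 Å longer than the calculated value and counts as a hit. The other bond to sulfur comes out with a C5-S6 distance of 2.25 Å. The forecast of 2.25 Å for C5-S6 is exactly the calculated value and counts as a hit.

For a view of the electrons, charges are IAO charges and bond orders are Wiberg bond orders in the IAO basis, at B3LYP-D3(BJ)/def2-SVP. The two bonds to sulfur have a bond order of 0.27 for C3-S6 at the transition state and a bond order of 0.38 for C5-S6. Among the carbon atoms of the forming diene, the computed structure has a bond order of 1.40 for C3-C7, a bond order of 1.34 for C1-C5 and a bond order of 1.45 for C7-C1. The charges on the atoms that lose their bonds come next. The sulfur centre appears as S6 with a charge of 1.90 e at the reactant end of the path, then as S6 with a charge of 1.48 e at the transition state. The methyl-bearing carbon appears as C3 with a charge of -0.28 e at the reactant end of the path, then as C3 with a charge of -0.13 e at the transition state. The methylene end appears as C5 with a charge of -0.45 e at the reactant end of the path, then as C5 with a charge of -0.34 e at the transition state.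

How far have the bonds come at the saddle point? C3-S6 has made 67% of its change in bond order, and C5-S6 has made 51% of its change in bond order. On average the two breaking bonds stand at 59% of their change in bond order. Along the path the bonds change in one stage. On the position of the transition state, the blind forecast that the transition state would be central holds: this is a central transition state.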